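Read off the drawing `C/[C:8](=[N:2]\c1cccc(F)c1)[O:1][c:5]1ccccc1>>C[C:8]([N:2](c1cccc(F)c1)[c:5]1ccccc1)=[O:1]`, a methyl group sits on C8, an unsubstituted phenyl ring sits on O1 through its ring carbon C5, and a phenyl ring with one fluorine, meta to the ring carbon bound to N2, sits on N2.

As drawn, from left to right, this step is a Chapman rearrangement.

The reactant is an aryl imidate: C8 bears the methyl group, a single bond to O1 and a double bond to N2. O1 links C8 to C5, and N2 carries two substituents, C8 and the fluorinated ring. Neither structure carries a formal charge, and the two molecules are isomers, built from the same atoms. The fluorine stands on a ring carbon that takes no part in the bond changes, and the methyl group stays on C8.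

Four bonds are involved, all among the atoms O1, C5, N2 and C8. The C5-O1 bond breaks and the C5-N2 bond forms, which hands the unsubstituted phenyl ring from oxygen to nitrogen. In the same step, O1-C8 rises to a double bond and C8-N2 drops to a single bond. The product `C[C:8](=[O:1])[N:2]([c:5]1ccccc1)c1cccc(F)c1` is a tertiary amide: O1 is now a carbonyl oxygen on C8, C5 bears nitrogen in place of oxygen, and N2 bears three carbons, namely C8, C5 and the ring carbon of the fluorinated ring. Both benzene rings are intact on the two sides of the step.

Electronic energies in the gas phase, barriers from the reactant at its lowest located minimum; both levels on geometries from B3LYP-D3(BJ)/def2-SVP.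

This step's barrier is 42.1 kcal/mol at B3LYP-D3(BJ)/def2-SVP and 41.7 kcal/mol at B3LYP-D3(BJ)/def2-TZVP: it moves by -0.4 kcal/mol.

For that change the class's median is -0.5 kcal/mol over 102 steps computed alike; eight of ten lie between -1.8 kcal/mol and +0.1 kcal/mol; this step lies inside that span.

The class's median move, -0.5 kcal/mol, is small: what counts on a next step of this class computed alike is the allowance: the barrier at B3LYP-D3(BJ)/def2-SVP with the median added came within 1.3 kcal/mol of the barrier at B3LYP-D3(BJ)/def2-TZVP in eight of ten or more of these steps.

This step's own sum, 41.6 kcal/mol, misses its barrier at B3LYP-D3(BJ)/def2-TZVP by 0.1 kcal/mol: within the allowance.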